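Look at the bonds to be made and broken in `CC[CH:7]=[C:4]=O.Fc1cc(F)cc([CH:1]=[O:6])c1>>CC[C@@H:7]1[C:4](=O)[O:6][C@@H:1]1c1cc(F)cc(F)c1`, and keep your eye on the labelled atoms C7, C4, C1 and O6. The step drawn here, read from left to right, is a [2+2] cycloaddition of a ketene with a carbonyl compound to a beta-lactone.

What is each molecule? On the left you have `CC[CH:7]=[C:4]=O`, the ketene, with two cumulated double bonds running from C7 through C4 to an unlabelled oxygen. C7 carries an ethyl group and one hydrogen. C4 carries no hydrogen at all: its two neighbours are C7 and that oxygen. The partner is `[O:6]=[CH:1]c1cc(F)cc(F)c1`, an aldehyde. Its carbonyl carbon is C1, which carries one hydrogen and an aromatic ring, and its carbonyl oxygen is O6. Where are the fluorines? You find one at each of the two meta positions of that ring, and no bond of the ring appears among the changes.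

Now, what has to happen between these two molecules? Two new bonds are needed. C7-C1 forms, joining the ethyl-bearing carbon of the ketene to the aldehyde carbon. C4-O6 forms, joining the central carbon of the ketene to the aldehyde oxygen. Which double bonds give way? C7-C4 drops to a single bond, and C1-O6 drops to a single bond. Does any atom leave? None does, and no hydrogen moves.

What is new in the product `CC[C@@H:7]1[C:4](=O)[O:6][C@@H:1]1c1cc(F)cc(F)c1`? It has a four-membered ring of three carbons and one oxygen, in which C4 bears the carbonyl oxygen, and C7 and C1 are stereocentres, each drawn with a defined configuration.

Electronic energies in the gas phase, barriers from the separated molecules; both levels on geometries from B3LYP-D3(BJ)/def2-SVP. Between M06-2X/def2-TZVP and ωB97M-V/def2-TZVP this step's barrier moves by -0.7 kcal/mol: from 24.7 kcal/mol to 24.0 kcal/mol. In its class, 357 steps computed alike, the same change comes to -0.9 kcal/mol in the median and to between -1.3 kcal/mol and 0.0 kcal/mol in eight of ten: this step lies inside that span. Add the class's median to a barrier at M06-2X/def2-TZVP: in eight of ten or more of these steps the sum lay within 0.9 kcal/mol of the barrier at ωB97M-V/def2-TZVP; on a next step of the class allow for as much. On this step itself 24.7 kcal/mol with the median added gives 23.8 kcal/mol, 0.2 kcal/mol from the 24.0 kcal/mol at ωB97M-V/def2-TZVP: within that allowance.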